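Which bonds have to be made and broken in `[BH3-:9][NH3+:3].C/[N:7]=[CH:8]/CC(F)F>>[BH2:9][NH2:3].C[NH:7][CH2:8]CC(F)F`?

As drawn, from left to right, this step is a transfer of two hydrogens from an amine borane to an imine.

H3-N7 and H9-C8 form, while H3-N3 and B9-H9 break. C8-N7 drops to a single bond.

What sits at these atoms at the start? In `[BH3-:9][NH3+:3]`, N3 bears three hydrogens, H3 among them, and a formal positive charge; B9 bears three hydrogens, H9 among them, and a formal negative charge. In `C/[N:7]=[CH:8]/CC(F)F`, N7 bears a methyl group, and C8 bears one hydrogen and a methylene group that leads on to a difluoromethyl group.

What is new in the products? In `C[NH:7][CH2:8]CC(F)F`, N7 bears the former H3 and C8 bears the former H9. In `[BH2:9][NH2:3]`, B9 and N3 each bear two hydrogens and no formal charge.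

Both barriers count from the separated molecules, at B3LYP-D3(BJ)/def2-SVP in the gas phase, with geometries and harmonic frequencies of that level; in this class two molecules meet at the saddle point. The zero-point energy is the vibrational energy left at absolute zero; the saddle point's share less the starting point's is added to the electronic barrier. This step has an electronic barrier of 3.4 kcal/mol; with zero-point energy it stands at 2.6 kcal/mol: a correction of -0.8 kcal/mol. -1.3 kcal/mol is the median correction over 78 of the class's steps, and -1.9 kcal/mol to -0.8 kcal/mol holds four in five of them; the step told here lies at the upper end of that range. With only the electronic barrier of a further step in hand: take off 1.3 kcal/mol, keep 0.6 kcal/mol as margin; at least four of five counted steps lay inside. Checked on this step itself: 2.1 kcal/mol from the rule, 2.6 kcal/mol from the calculation, a distance of 0.5 kcal/mol, inside the margin. B3LYP-D3(BJ)/def2-SVP puts this step's electronic barrier too low: on the same geometries ωB97M-V/def2-TZVP gives 12.2 kcal/mol.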